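At the reactant end nothing has changed yet. A fluoride ion, `[F-:6]`, stands beside bromocyclohexane, `C1CC[CH:8]([Br:7])CC1`. The ion F6 carries the negative charge and has no bond to anything. The ring of the other partner has six carbon atoms, and one of them, C8, holds one hydrogen atom and the bromine atom Br7.

The products are fluorocyclohexane, `C1CC[CH:8]([F:6])CC1`, and a bromide ion, `[Br-:7]`. Reading the two sides against each other shows what has to happen at C8. The bond F6-C8 forms. The bond C8-Br7 breaks. The negative charge ends on Br7, and the ring itself stays as drawn.

That leaves several things open. Where do the atoms stand near the start of the stretch in which these bonds change? How high is the top of the path, and where does it lie? Do the two bonds change together or one after the other? And where do the atoms stand near the product end?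

Two conventions come before any number. For the energies, the level is B3LYP-D3(BJ)/ma-def2-SVP (with p functions on hydrogen) in a conductor-like polarizable continuum model of acetonitrile and the energies are given in electronic energy, unless something else is named; a barrier is counted from the complex of the two partners; the geometries were optimised in that medium too. For the bonds, bond orders are Wiberg bond orders in the IAO basis.

The place to look at now is C8, with the fluoride ion on one hand and the bromine atom on the other. In the calculation, 3% into the stretch of the path in which the bonds change, the electronic energy at B3LYP-D3(BJ)/ma-def2-SVP (with p functions on hydrogen) in a conductor-like polarizable continuum model of acetonitrile stands at 4.1 kcal/mol above the complex of the two partners; F6-C8 is 2.85 Å long (bond order 0.02), C8-Br7 is 2.19 Å long (0.80).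

From here the thing to watch is the energy, and the question is how high the path goes. Its top appears as a 12.9 kcal/mol barrier in electronic energy above the complex of the two partners at B3LYP-D3(BJ)/ma-def2-SVP (with p functions on hydrogen) in a conductor-like polarizable continuum model of acetonitrile. On the same geometries, a second method yields a 12.5 kcal/mol barrier in electronic energy above the complex of the two partners at ωB97M-V/def2-TZVP//B3LYP-D3(BJ)/ma-def2-SVP (with p functions on hydrogen) in a conductor-like polarizable continuum model of acetonitrile.

Where along the path is this top reached? According to the computed path, the transition state comes at 50% of the stretch of the path in which the bonds change.

What do the two distances at C8 look like at that place? There, 50% into the stretch of the path in which the bonds change, the electronic energy at B3LYP-D3(BJ)/ma-def2-SVP (with p functions on hydrogen) in a conductor-like polarizable continuum model of acetonitrile stands at 12.9 kcal/mol above the complex of the two partners; F6-C8 is 2.26 Å long (bond order 0.19), C8-Br7 is 2.69 Å long (0.35).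

Now the question of sequence can be put. Two bonds are at stake at a single carbon atom, and each has its own course along the path. Do they change together or one after the other? As for the sequence, along the path C8-Br7 changes before F6-C8.

What remains is the product end. The things to look at there are the distance from C8 to the fluorine atom, the distance from C8 to the departing bromine atom, and the energy relative to the starting complex. At that end, 98% into the stretch of the path in which the bonds change, the electronic energy at B3LYP-D3(BJ)/ma-def2-SVP (with p functions on hydrogen) in a conductor-like polarizable continuum model of acetonitrile stands at 6.7 kcal/mol below the complex of the two partners; F6-C8 is 1.55 Å long (bond order 0.73), C8-Br7 is 3.13 Å long (0.03).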